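We put the reaction on the board as drawn: `C[N:5]1C[CH:4]1[O:3][C:9](N)=O>>C[N:5](C[CH:4]=[O:3])[C:9](N)=O`. Which atom of the carbamate group or of the three-membered ring is most negative, and which most positive, at the transition state of the three places? The reactant `C[N:5]1C[CH:4]1[O:3][C:9](N)=O` is an aziridine with a methyl group on nitrogen and a carbamate oxygen on one ring carbon; the product `C[N:5](C[CH:4]=[O:3])[C:9](N)=O` is a urea with an aldehyde arm. N5-C9 forms, while C9-O3 and N5-C4 break.

Atom by atom, the IAO charge, at B3LYP-D3(BJ)/def2-SVP, in e at the reactant end of the path, then at the transition state, then at the product end: C9 0.58, 0.55, 0.49; O3 -0.37, -0.57, -0.37; C4 0.17, 0.23, 0.26; N5 -0.26, -0.10, -0.21.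

O3 is the single-bonded oxygen that links the ring carbon to the carbamate carbonyl, and N5 is the ring nitrogen that bears the methyl group; in the calculation, O3 is more negative at the transition state than at either end of the path: by 0.20 e than at the reactant end, by 0.20 e than at the product end; N5 is more positive at the transition state than at either end of the path: by 0.16 e than at the reactant end, by 0.11 e than at the product end.

Bond by bond, the Wiberg order (IAO basis, at B3LYP-D3(BJ)/def2-SVP) at the reactant end of the path, the transition state, the product end: N5-C9 0.00, 0.60, 1.10; C9-O3 1.00, 0.40, 0.00; N5-C4 0.99, 0.82, 0.05; C4-O3 0.92, 1.15, 1.91.

C9-O3 is the bond from the carbamate carbonyl carbon to the linking oxygen, and N5-C4 is a bond of the three-membered ring; we read that of the bonds that form or break, C9-O3, which breaks, has come furthest at the transition state, 60% of its change in bond order, and N5-C4, which breaks, least, 19%. The synchronicity at the transition state is 0.71: it is counted only over the bonds that form or break (N5-C9, C9-O3 and N5-C4), not over those that only change their order, and 1 would mean that all of them have gone through the same share of their change in bond order. C9-O3 makes up 68% of the stretching of the three forming and breaking bonds in the transition state's imaginary mode (417i cm-1): the largest share. Added up over the changing bonds that end at one atom, the Wiberg orders at the reactant end of the path, at the transition state and at the product end come to: O3 (C9-O3 and C4-O3): 1.92, 1.55, 1.91, lowest at the transition state; N5 (N5-C9 and N5-C4): 0.99, 1.42, 1.15, highest at the transition state. Where a labelled atom with two or more changing bonds is more negative at the transition state than at either end of the path, the sum of these bonds' orders is lowest at the transition state, by 0.10 or more against both ends, in 95 of every 100 such atoms in the steps computed for this set as this one was, neither lowest nor highest by that much in 5, and highest in 0; O3 belongs to the 95 with the lowest sum at the transition state.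

The reacting atoms N5, C4, O3 and C9 form a ring of four atoms at the transition state, and for the carbamoyl group's passage from oxygen to nitrogen we have a barrier in electronic energy above the minimum at the reactant end of the path at ωB97M-V/def2-TZVP//B3LYP-D3(BJ)/def2-SVP in the gas phase that comes to 44.1 kcal/mol.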